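Question: how does the secondary carbon-hydrogen bond of propane add across the ring double bond of `CC1=C(C)N1`, where does the transition state lie on the path, and how high is the barrier?

Start with what the drawn structures show. In `C[C:9]1=[C:5](C)N1` the atoms C9 and C5 are joined by a double bond inside a three-membered ring whose third member is a nitrogen bearing one hydrogen. C9 and C5 each carry one methyl group. In `C[CH2:1]C` the atom C1 is the middle carbon, flanked by two methyl groups, and H1 is one of its hydrogens. The product is `C[C:9]1([CH:1](C)C)N[CH:5]1C`, in which the three-membered ring survives. Two bonds form, C5-H1 and C9-C1. One bond breaks, C1-H1. C9-C5 drops to a single bond. At the transition state the reacting atoms form a ring of four atoms.

The forecaster reasoned that an exchange with no catalyst and no polar group should pass through one cyclic transition state, so it expected a path in a single stage, though it was mistaken in assuming no polar group here: the ring N-H is one. Such a four-centre exchange would be electronically disfavoured, and its barrier was expected to be very high for ordinary partners. The forecaster argued that the ring double bond should be unusually willing to open, since its loss would release much energy. It thought that the two methyl groups on C1 would stabilise positive charge developing there. Weighing these, the forecaster expected a barrier under that of an ordinary case. The light hydrogen should move first, the forecaster thought, so that C5-H1 would change before C9-C1. The forecaster judged that the transition state would be central.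

Two conventions are needed for the walk along the path: energies are given in electronic energy at B3LYP-D3(BJ)/def2-SVP in the gas phase, unless something else is named, and a barrier is counted from the complex of the two partners. Further, the bond orders are of Wiberg's kind, in the IAO basis and the charges are IAO charges.

The place to look at is the top of the profile, where H1 stands between its two carbons. There, 45% into the stretch of the path in which the bonds change, the electronic energy at B3LYP-D3(BJ)/def2-SVP in the gas phase stands at 67.0 kcal/mol above the complex of the two partners; C5-H1 is 1.46 Å long (bond order 0.39), C9-C1 is 2.39 Å long (0.25), C1-H1 is 1.33 Å long (0.45). This height is a 67.0 kcal/mol barrier in electronic energy above the complex of the two partners at B3LYP-D3(BJ)/def2-SVP in the gas phase, and single points on the same geometries yield a 72.4 kcal/mol barrier in electronic energy above the complex of the two partners at ωB97M-V/def2-TZVP//B3LYP-D3(BJ)/def2-SVP in the gas phase. On the height: the blind forecast of 50.0 kcal/mol for the barrier in electronic energy above the complex of the two partners at B3LYP-D3(BJ)/def2-SVP in the gas phase was 17.0 kcal/mol too low.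

As to position, the blind forecast that the transition state would be central holds: judged by how far the bond changes have come, the transition state is central.

Beyond the top, the thing to watch is the distance between the two carbons that are to be joined, and what remains between H1 and its old carbon. In the calculation, 77% into the stretch of the path in which the bonds change, the electronic energy at B3LYP-D3(BJ)/def2-SVP in the gas phase stands at 12.2 kcal/mol above the complex of the two partners; C5-H1 is 1.09 Å long (bond order 0.93), C9-C1 is 2.25 Å long (0.71), C1-H1 is 2.26 Å long (0.00).

What of the sequence of the two new bonds? The blind forecast that C5-H1 would change before C9-C1 along the path has the numbers leaning in its favour: they put C5-H1 ahead, though not by enough on every measure for a firm call. For the saddle point alone, C5-H1 is further along than C9-C1 at the transition state.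

Concerning the shape of the profile, the blind forecast that the path would run in one stage holds: the path has a single stage.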